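`C[c:7]1[n:5][n:8][cH:4][n:3][n:10]1.N#CC[CH:9]=[CH2:2]>>C[C@:7]12[N:5]=[N:8][C@H:4]([N:3]=[N:10]1)[CH2:2][C@@H:9]2CC#N`

`C[c:7]1[n:5][n:8][cH:4][n:3][n:10]1.C[CH:9]=[CH2:2]>>C[C@:7]12[N:5]=[N:8][C@H:4]([N:3]=[N:10]1)[CH2:2][C@@H:9]2C`

As drawn, from left to right, either reaction is a Diels-Alder reaction of an azine with an alkene or allene.

What stays the same in both reactions is the azine and the set of bonds that change. The azine is a six-membered ring of four nitrogens and two carbons, with a methyl group on one carbon and a hydrogen on the other. Around the ring the atoms run C7, N5, N8, C4, N3, N10: C7 carries the methyl group and C4 the hydrogen. Each alkene has a terminal methylene, C2, double-bonded to C9. Two bonds form, C7-C9 and C4-C2, and no bond breaks as drawn. C9-C2 drops to a single bond. In the azine ring, C7-N5, C7-N10, N8-C4 and N3-C4 each drop to a single bond, while N5-N8 and N10-N3 each rise to a double bond. The one group that is changed sits on C9, an atom that gains a bond: the cyanomethyl member has there a methylene bearing a cyano group, and the methyl member has a methyl group. Each product is a bicycle in which the bridgeheads C7 and C4 are joined by three two-atom bridges: N5-N8, N10-N3 and C9-C2. The changed group stays on C9, next to the bridgehead C7.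

The geometries come from B3LYP-D3(BJ)/def2-SVP for both levels; for either member a barrier is the height above the separated molecules; two barriers that lie 1.0 kcal/mol or less apart count as too close to call; electronic energy and the gas phase apply to every barrier here.

At B3LYP/def2-SVP, the cyanomethyl member has a barrier of 21.1 kcal/mol and the methyl member one of 19.1 kcal/mol; the gap is 2.0 kcal/mol, and the lower barrier is the methyl member's.

At B3LYP-D3(BJ)/def2-SVP one finds a barrier of 11.4 kcal/mol for the cyanomethyl member and of 9.7 kcal/mol for the methyl member, a gap of 1.7 kcal/mol with the methyl member as the lower.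

Going from B3LYP/def2-SVP to B3LYP-D3(BJ)/def2-SVP, the barrier of the cyanomethyl member moves by -9.7 kcal/mol, that of the methyl member by -9.4 kcal/mol; the gap, the methyl member's barrier less the cyanomethyl member's, goes from -2.0 kcal/mol to -1.7 kcal/mol: a move of 0.3 kcal/mol.

Over 319 counted pairs, made of 277 reactions of this class, a barrier's move has a median size of 10.9 kcal/mol, a gap's move one of 0.9 kcal/mol, and eight of ten gaps move by no more than 2.1 kcal/mol; the order that is called at B3LYP/def2-SVP, in 210 pairs, stands at B3LYP-D3(BJ)/def2-SVP in 143, is turned round in 3 and is too close to call in 64; this pair is one of those counted.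

Should a further pair of this class come up, the gap at B3LYP/def2-SVP stands for the gap at B3LYP-D3(BJ)/def2-SVP, give or take 2.1 kcal/mol in eight cases of ten; a barrier by itself moves by 10.9 kcal/mol in the median, at least twice as far as a gap (0.9 kcal/mol); what is counted is what the change of level does to a pair's gap, not the error of either level.

For this pair the gap's move is 0.3 kcal/mol: within the 2.1 kcal/mol that covers eight cases of ten; the pair's order holds: the methyl member has the lower barrier at B3LYP/def2-SVP and at B3LYP-D3(BJ)/def2-SVP.

How often such an estimate holds was counted on some computed cases of the class; for further cases it may hold less often.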